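`C1CC[S:1]CC1.COC[CH2:2][Br:4]`

Start with what you can read off the drawing. The sulfide is a six-membered ring with one sulfur atom. S1 stands between two ring methylene groups. C2 is a methylene carbon that carries Br4 on one side and, on the other, a second methylene group bearing a methoxy group. Here is the step as drawn: `C1CC[S:1]CC1.COC[CH2:2][Br:4]>>COC[CH2:2][S+:1]1CCCCC1.[Br-:4]`. The step drawn here, read from left to right, is a bimolecular alkylation of a sulfide by an alkyl halide to a sulfonium salt. Which bonds change? S1-C2 forms and C2-Br4 breaks, and on the right you can see a positive charge on S1 and a bromide anion.

Now, what would you expect with only these structures before you? The forecaster reasoned that the ether oxygen would stand too far from C2 to take part directly. The forecaster thought that the oxygen would pull a little electron density from C2 and slightly assist the attack of S1. The forecaster judged the ring sulfur to be soft and polarizable, a good but not exceptional nucleophile toward an alkyl bromide. The forecaster assumed bromide to be a good leaving group. The forecaster inferred a definite value for the barrier above the complex from these points.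

What of the shape of the path? The forecaster pictured a neutral nucleophile and an anionic leaving group passing through a fairly symmetric transition state. The forecaster concluded that this transition state would be central. The forecaster expected the two bonds to change together, and it expected the path to run in one continuous stage.

Now for the calculation. Unless something else is named, an energy here is an electronic energy at B3LYP-D3(BJ)/ma-def2-SVP (with p functions on hydrogen) in a conductor-like polarizable continuum model of acetonitrile, and a barrier is counted from the complex of the two partners; the geometries were optimised in that medium too. The bond orders are of Wiberg's kind, in the IAO basis. Keep your eye on C2 and its neighbours S1 and Br4: 25% into the stretch of the path in which the bonds change, the electronic energy at B3LYP-D3(BJ)/ma-def2-SVP (with p functions on hydrogen) in a conductor-like polarizable continuum model of acetonitrile stands at 14.3 kcal/mol above the complex of the two partners; S1-C2 is 2.73 Å long (bond order 0.16), C2-Br4 is 2.33 Å long (0.70).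

Where does the transition state lie? The transition state comes at 45% of the stretch of the path in which the bonds change. The blind forecast that the transition state would be central holds: judged by how far the bond changes have come at the transition state, 45% on average (under 40% early, over 60% late), the transition state is central; the per cent of the stretch says where it lies on the way, which is another measure.

How high is that saddle point? The calculation gives a barrier in electronic energy above the complex of the two partners at ωB97M-V/def2-TZVP//B3LYP-D3(BJ)/ma-def2-SVP (with p functions on hydrogen) in a conductor-like polarizable continuum model of acetonitrile that comes to 22.6 kcal/mol. Beside it stands a barrier in electronic energy above the complex of the two partners at B3LYP-D3(BJ)/ma-def2-SVP (with p functions on hydrogen) in a conductor-like polarizable continuum model of acetonitrile that comes to 17.1 kcal/mol. The blind forecast of 17.0 kcal/mol for the barrier in electronic energy above the complex of the two partners at B3LYP-D3(BJ)/ma-def2-SVP (with p functions on hydrogen) in a conductor-like polarizable continuum model of acetonitrile was 0.1 kcal/mol too low, which counts as a hit.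

As for the shape of the path, the blind forecast that the path would run in one stage holds: the path has a single stage. On the sequence of the bond changes, the forecast that the two bonds would change together along the path is left without a verdict here.

Now look again at S1-C2 and C2-Br4: 99% into the stretch of the path in which the bonds change, the electronic energy at B3LYP-D3(BJ)/ma-def2-SVP (with p functions on hydrogen) in a conductor-like polarizable continuum model of acetonitrile stands at 0.7 kcal/mol above the complex of the two partners; S1-C2 is 1.98 Å long (bond order 0.89), C2-Br4 is 3.02 Å long (0.05). The point at 99% of that stretch is not the path's end: its energy stands 11.2 kcal/mol above the minimum at the product end of the path. The step comes out with a -10.5 kcal/mol reaction energy in electronic energy between the minima at the two ends of the path at B3LYP-D3(BJ)/ma-def2-SVP (with p functions on hydrogen) in a conductor-like polarizable continuum model of acetonitrile.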